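Look at the two chains as drawn: `[CH2:4]=[CH:2]/[CH:11]=[CH:6]\[CH:1]=[CH:9]/[CH2:7]C(C)(C)C` and `[CH2:4]=[CH:2]/[CH:11]=[CH:6]\[CH:1]=[CH:9]/[CH2:7]C(N)=O`. Each has three double bonds in a row, with a methylene end at C4 and a saturated carbon, C7, at the other end. What sits on C7? You find H7 in both chains, and beside it a tert-butyl group in one and a carbamoyl group in the other. Nothing else differs. Where does that put the change relative to the reacting atoms? Right on one of them. H7-C7 breaks and H7-C4 forms, while the double bonds slide one place along the chain: C7-C9 rises to a double bond and C2-C4 drops to a single bond. The varied group therefore stands on an atom that loses a bond.

What would you expect from the structures alone? The forecaster reasoned that the carbamoyl group could overlap with the p orbital developing on C7. The forecaster thought that H7-C7 would be weakened next to the carbonyl. The tert-butyl group should offer only weak electronic help, and its size should be a liability as the chain coils. The forecaster concluded that the carbamoyl member would have the lower barrier, and it guessed a figure for the gap.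

The level is ωB97M-V/def2-TZVP//B3LYP-D3(BJ)/def2-SVP in the gas phase and the energies are given in electronic energy, unless something else is named; a barrier is counted from the reactant at its lowest located minimum. The blind forecast that the carbamoyl member would have the lower barrier holds: the barrier in electronic energy above the reactant at its lowest located minimum at ωB97M-V/def2-TZVP//B3LYP-D3(BJ)/def2-SVP in the gas phase for the carbamoyl member, 25.7 kcal/mol, is lower than that for the tert-butyl member, 27.5 kcal/mol. Turning to the size of the difference, the blind forecast of 3.0 kcal/mol for the gap by which the carbamoyl member would lie below the other, both barriers taken in electronic energy above the reactant at its lowest located minimum at ωB97M-V/def2-TZVP//B3LYP-D3(BJ)/def2-SVP in the gas phase, came out 1.2 kcal/mol too large, which counts as a hit. Set side by side, the barrier in electronic energy above the reactant at its lowest located minimum at ωB97M-V/def2-TZVP//B3LYP-D3(BJ)/def2-SVP in the gas phase of the tert-butyl member lies 1.8 kcal/mol above that of the carbamoyl member.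

What does each transition state look like, then? Bond orders are Wiberg bond orders in the IAO basis and charges are IAO charges, at B3LYP-D3(BJ)/def2-SVP. Take H7-C7, the bond on the carbon that bears the group, and then H7-C4. At the transition state of the tert-butyl member, H7-C7 and H7-C4 are about equally far along, and H7-C7 and H7-C4 are about equally far along at the transition state of the carbamoyl member. Where on the path do the two saddle points stand? The transition state is central in both members. Beyond that, the two members are about the same in the mean share of their change in bond order that the two forming and breaking bonds have made, the charge on H7, the charge on C4 and the synchronicity, all at the transition state.

Now come back to the atom that carries the group. What charge do you find there? The charge on C7 at the transition state of the carbamoyl member, -0.25 e, is more negative than that at the transition state of the tert-butyl member, -0.18 e.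

And where does the step end? In the calculation, the reaction energy in electronic energy between the separate, relaxed molecules of the two sides at ωB97M-V/def2-TZVP//B3LYP-D3(BJ)/def2-SVP in the gas phase for the carbamoyl member, -3.2 kcal/mol, is lower than that for the tert-butyl member, -1.9 kcal/mol.

One look remains, at the barriers from the method used for the geometries. There, the barrier in electronic energy above the reactant at its lowest located minimum at B3LYP-D3(BJ)/def2-SVP in the gas phase for the carbamoyl member, 18.9 kcal/mol, is lower than that for the tert-butyl member, 21.4 kcal/mol.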